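`O[CH2:8][NH2:4].[H]/[N:5]=[N:6]\[H]`

I start with the ring. Six atoms carry the whole change: C8, H8, N6, N5, H4, N4, and back to C8. I write the reaction down with its labels, `O[CH2:8][NH2:4].[H]/[N:5]=[N:6]\[H]>>[H]/[N:4]=[CH:8]\O.[NH2:5][NH2:6]`.

I sort out who is who. One partner is `O[CH2:8][NH2:4]`. Its carbon C8 bears a hydroxyl group, the hydrogen H8 and the nitrogen N4. N4 bears H4. The other partner is `[H]/[N:5]=[N:6]\[H]`, two nitrogens joined by a double bond, each with one hydrogen of its own.

Now the products. One is `[H]/[N:4]=[CH:8]\O`, the other is `[NH2:5][NH2:6]`. I read off the bonds. C8-H8 breaks. N4-H4 breaks. H8-N6 forms. H4-N5 forms. C8-N4 rises to a double bond. N6-N5 drops to a single bond. So two hydrogens cross from one partner to the other, one from carbon and one from nitrogen.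

I fix my questions. Where does the transition state lie on the path? How high is it? Do the two hydrogens cross in one go, and has one of them come further at the top?

I need conventions for what comes next. For the bonds, the bond orders are of Wiberg's kind, in the IAO basis and the charges are IAO charges. For the energies, the level is B3LYP-D3(BJ)/def2-SVP in the gas phase and the energies are given in electronic energy, unless something else is named; a barrier is counted from the complex of the two partners.

I go to the reactant end and look at the two hydrogens and at the nitrogens they face. The calculation finds that at 2% of the stretch of the path in which the bonds change the electronic energy at B3LYP-D3(BJ)/def2-SVP in the gas phase is 13.2 kcal/mol above the complex of the two partners, with H8-N6 at 1.83 Å (bond order 0.06), H4-N5 at 1.87 Å (0.07), C8-H8 at 1.11 Å (0.88), N4-H4 at 1.03 Å (0.86).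

Next I look for the top of the path. The calculation finds that the transition state comes at 49% of the stretch of the path in which the bonds change. As for its character, judged by how far the bond changes have come, the transition state is central.

Now the height. The calculation gives a barrier of 36.5 kcal/mol in electronic energy above the complex of the two partners at B3LYP-D3(BJ)/def2-SVP in the gas phase. On the same geometry it gives a barrier of 47.3 kcal/mol in electronic energy above the complex of the two partners at ωB97M-V/def2-TZVP//B3LYP-D3(BJ)/def2-SVP in the gas phase.

I look at the four bonds to hydrogen right at the top. There, at 49% of the stretch of the path in which the bonds change the electronic energy at B3LYP-D3(BJ)/def2-SVP in the gas phase is 36.5 kcal/mol above the complex of the two partners, with H8-N6 at 1.18 Å (bond order 0.59), H4-N5 at 1.50 Å (0.28), C8-H8 at 1.47 Å (0.33), N4-H4 at 1.13 Å (0.65).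

Which hydrogen has come further there? I compare the carbon side with the nitrogen side. For the two new bonds, at the transition state, H8-N6 is further along than H4-N5. For the two old bonds, at the transition state, C8-H8 is further along than N4-H4.

Where does each bond pass its midpoint? On the carbon side, C8-H8 reaches half of its change at 45% of the stretch of the path in which the bonds change, and H8-N6 reaches half of its change at 45% of that stretch. On the nitrogen side, N4-H4 reaches half of its change at 57% of that stretch, and H4-N5 reaches half of its change at 57% of that stretch.

Is there a resting place between the two crossings? On that, the path runs in one stage.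

I finish at the product end. What to look at now is where H8 and H4 stand relative to the atoms they left. The calculation finds that at 99% of the stretch of the path in which the bonds change the electronic energy at B3LYP-D3(BJ)/def2-SVP in the gas phase is -1.2 kcal/mol above the complex of the two partners, with H8-N6 at 1.02 Å (bond order 0.92), H4-N5 at 1.04 Å (0.84), C8-H8 at 2.15 Å (0.02), N4-H4 at 1.75 Å (0.09).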